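Student: From the structures alone, how high would one put the barrier of this step and how long the two changing bonds at the transition state, and how does that compare with the calculation?

Tutor: Begin with what the forecaster could see, and what not. It saw the structures, the bonds that change, the level and the medium. It saw no number of the calculation. The reaction is `[C@H]12[C@@H]([C@H]2C(O)=O)CC[N:7](CCC=C(c2ccc(s2)C)c2ccc(s2)C)C1.C([CH2:4][Br:2])=C>>C=C[CH2:4][N@+:7]1(CCC=C(c2ccc(C)s2)c2ccc(C)s2)CC[C@H]2[C@@H](C1)[C@@H]2C(=O)O.[Br-:2]`. As drawn, the step is a substitution of halide by a tertiary amine. N7 belongs to the substrate, and C4 and Br2 belong to the allyl bromide. N7-C4 forms and C4-Br2 breaks. In the product N7 carries four carbons and a positive formal charge, and bromide stands as a separate anion.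

The forecaster reasoned that two neutral molecules giving separated charges would make an unfavourable case, and it expected a polar transition state with the carbon-bromine bond stretched. The forecaster judged N7 a good nucleophile. The forecaster thought the fused cyclopropane would hold the ring fairly rigid and keep the lone pair accessible. The forecaster expected the neighbouring vinyl group to lower the barrier somewhat. It argued that joining two molecules into one would cost free energy, and that contact between the large partners would offset only part of that cost. The forecaster concluded with one figure for the free energy barrier and one length for each of the two changing bonds, and it expected the nitrogen-carbon bond to be fairly advanced.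

Student: And what does the calculation give?

Tutor: A neural network potential named OrbMol v2 yielded coordinates and energies. In this answer, energies are gas-phase free energy (low modes treated after Grimme, at 298 K and 1 atm), counted from the separate molecules, unless said otherwise. The computation shows a barrier of 34.5 kcal/mol. The blind forecast of 26.0 kcal/mol for the barrier lies 8.5 kcal/mol under the calculated value. One starting conformer stands behind the barrier.

Next comes the transition state itself. Charges and Wiberg bond orders come from GFN2-xTB. The substrate has given up charge at the transition state, and the allyl bromide has taken up charge at the saddle point. Two bond orders describe this one picture: an N7-C4 bond order of 0.35 at the transition state and a C4-Br2 bond order of 0.45.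

Take the new bond, N7-C4. The optimised structures have an N7-C4 distance of 1.52 Å at the end of the path and an N7-C4 distance of 1.98 Å at the saddle point. The guess of 2.07 Å for N7-C4 is 0.09 Å longer than the calculated value.

Then C4-Br2, the bond that breaks. The computed geometries give C4-Br2 at 1.96 Å at the path's reactant end and a C4-Br2 distance of 2.56 Å in the transition structure. The guess of 2.48 Å for C4-Br2 is 0.08 Å shorter than the calculated value. The potential imitates ωB97M-V with def2-TZVPD.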